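`C[C:1]1(OO)[O:2]C[CH:9](C)[O:5]1`

A methyl group and a hydroperoxy group sit on C1, and a methyl group and one hydrogen sit on C9, in the step `C[C:1]1(OO)[O:2]C[CH:9](C)[O:5]1>>C[C:1](OO)=[O:5].C[CH:9]1C[O:2]1`. Its class: steps of two public data sets, computed anew, in which bonds between the same elements form, break and change their order in the same pattern.

The reactant `C[CH:9]1C[O:2][C:1](C)(OO)[O:5]1` is a substituted dioxolane, a saturated five-membered ring that runs from C1 through O2, a methylene carbon, C9 and O5 and back to C1. C1 is the ring carbon between the two ring oxygens. It is drawn with four neighbours: O2, O5, the methyl carbon and the inner oxygen of the hydroperoxy group. O5 joins C1 to C9, whereas O2 joins C1 to the methylene carbon. O2 and C9 share the methylene carbon as a common neighbour, and the reactant as drawn has no bond between them.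

Two bonds break in this step: C9-O5 and O2-C1. Their loss takes the dioxolane apart into two molecules. One bond forms, C9-O2, and C1-O5 rises to a double bond. At the saddle point the reacting atoms C1, O2, C9 and O5 form a ring of four atoms. The hydroperoxy group is drawn the same on both sides of the reaction, with its oxygen-oxygen and oxygen-hydrogen bonds intact, and the two methyl groups and the methylene carbon likewise keep their drawn bonds to the atoms that carry them.

One product is peroxyacetic acid, `C[C:1](=[O:5])OO`, in which C1 now bears a carbonyl oxygen, O5. The other is methyloxirane, `C[CH:9]1C[O:2]1`, with a new three-membered ring of O2, C9 and the methylene carbon.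

On geometries from B3LYP-D3(BJ)/def2-SVP throughout: electronic energies in the gas phase, with barriers from the minimum at the reactant end of the path. The barrier of this step: 71.0 kcal/mol at B3LYP/def2-SVP; 70.8 kcal/mol at B3LYP-D3(BJ)/def2-SVP; the move, -0.2 kcal/mol. That move has a median of -0.7 kcal/mol in its class (112 steps computed alike) and runs from -1.5 kcal/mol to -0.1 kcal/mol in eight of ten: this step lies inside that span. What to allow for on a next step of this class computed alike: 0.8 kcal/mol around the barrier at B3LYP/def2-SVP with the class's median added, as in eight of ten or more of these steps. For this step the sum is 70.3 kcal/mol and the barrier at B3LYP-D3(BJ)/def2-SVP 70.8 kcal/mol: 0.5 kcal/mol apart, within the allowance; with nothing added the two barriers lie 0.2 kcal/mol apart; this step is one of the 112 steps counted.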